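I take the forecaster's first look at the drawing: `c1ccc([C@@H](c2ccc(cc([c:4]2[O-:1])=O)C(C)C)OCC)cc1.Fc1ccc(cc1)[CH2:3][Br:8]>>c1c(F)ccc(c1)[CH2:3][O:1][c:4]1c(=O)cc(ccc1[C@@H](OCC)c1ccccc1)C(C)C.[Br-:8]`. What happens here is a halide displacement at carbon by an aryloxide. The forecaster thought of a single step with no intermediate. The forecaster pictured O1 attacking C3 from the rear with bromide leaving from the opposite side.

I check the drawing myself. The anion has a seven-membered ring. O1 sits on C4 and carries the negative charge. C3 is the methylene carbon that bears Br8. O1-C3 forms and C3-Br8 breaks.

Back to the forecaster. The forecaster judged O1 a weak nucleophile. It reasoned that the charge was shared with the carbonyl oxygen and across the ring. That sharing should raise the barrier compared with a hard, localised anion. The forecaster thought C3 a good electrophile. It reasoned that the neighbouring aryl ring would conjugate with C3 in the transition state. Bromide should be an excellent leaving group. The forecaster guessed one value for the barrier.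

Next come the bonds. The forecaster expected a clearly exergonic step because bromide was a much weaker base than the oxyanion. It reasoned that such a step should have a somewhat early transition state. It reasoned that the benzylic carbon would tolerate a fairly loose one. The forecaster guessed one length for O1-C3 and one for C3-Br8 at the transition state.

Now I turn to the calculation. OrbMol v2 (a neural network potential) gave both energies and geometries. For the energies, the measure is gas-phase free energy (298 K, 1 atm, low modes after Grimme), from the two partners' complex, if nothing else is said. How high is the step? The climb comes out as a 19.6 kcal/mol barrier. The blind forecast of 14.0 kcal/mol for the barrier turned out 5.6 kcal/mol too low. The barrier belongs to a single starting conformer.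

I move to the bonds. Here, GFN2-xTB provided charges and Wiberg bond orders. How has the charge moved? The substrate has given up charge at the transition state, and the fluorobenzyl bromide has taken up charge at the saddle point. I look at the bonding in that same picture. The transition state shows a bond order of 0.37 for O1-C3 at the saddle beside a bond order of 0.39 for C3-Br8. The ring carbon keeps its link to the oxygen with a bond order of 1.37 for C4-O1.

Now the lengths, one bond at a time. The product has an O1-C3 length of 1.46 Å at the path's product end. The transition state has an O1-C3 length of 1.96 Å in the transition structure. The guess of 2.02 Å for O1-C3 turned out 0.06 Å too long. I take the breaking bond next. The reactant has a C3-Br8 distance of 1.98 Å at the reactant end of the path. At the saddle point I find C3-Br8 of length 2.59 Å in the transition state. The guess of 2.37 Å for C3-Br8 lay 0.22 Å too short. The potential approximates ωB97M-V with def2-TZVPD.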